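Read as drawn, the first reaction is `[CH:7]#[N+:9][S-:3].CC[C:1](C=O)=[CH2:6]>>CC[C@@:1]1(C=O)[S:3][N:9]=[CH:7][CH2:6]1`. C7 of `[CH:7]#[N+:9][S-:3]` carries a single hydrogen and is joined through N9 to the terminal S3. In the partner `[CH2:6]=[C:1](C=O)CC`, C6 is a bare methylene end, while C1 bears an ethyl group and the aldehyde group. Two bonds form, C7-C6 and S3-C1. The product `CC[C@]1(C=O)CC=NS1` holds a five-membered ring.

The second reaction, `N#CC[C:7]#[N+:9][S-:3].CC[C:1](C=O)=[CH2:6]>>CC[C@:1]1(C=O)[S:3][N:9]=[C:7](CC#N)[CH2:6]1`, differs in one group: the hydrogen on C7 gives way to a cyanomethyl group, as drawn in `N#CC[C:7]#[N+:9][S-:3]`. The change sits directly on an atom that takes up a new bond, and the alkene partner stays as it was. The cyano group itself stands one methylene away from C7.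

From these structures the forecaster reasoned that the aldehyde group should make the alkene the electron-poor partner. It reasoned that the step should then be governed by donation of electron density from the dipole into the alkene. The forecaster expected the cyanomethyl group to withdraw electron density from C7 through the methylene. The forecaster argued that this withdrawal would weaken the donor character of the dipole and raise the barrier of that member. The forecaster expected the hydrogen member to have the lower barrier, and it expected a real margin between the two.

Unless something else is named, an energy here is an electronic energy at ωB97M-V/def2-TZVP on geometries from B3LYP-D3(BJ)/def2-SVP in the gas phase, and a barrier is counted from the separated molecules. The blind forecast that the hydrogen member would have the lower barrier does not hold: the barrier in electronic energy above the separated molecules at ωB97M-V/def2-TZVP//B3LYP-D3(BJ)/def2-SVP in the gas phase for the hydrogen member, 7.7 kcal/mol, is higher than that for the cyanomethyl member, 4.7 kcal/mol. Turning to the size of the difference, the blind forecast of 1.5 kcal/mol for the gap by which the hydrogen member would lie below the other, both barriers taken in electronic energy above the separated molecules at ωB97M-V/def2-TZVP//B3LYP-D3(BJ)/def2-SVP in the gas phase, came out 4.5 kcal/mol too large. Read from one member to the other, the barrier in electronic energy above the separated molecules at ωB97M-V/def2-TZVP//B3LYP-D3(BJ)/def2-SVP in the gas phase of the cyanomethyl member lies 3.0 kcal/mol below that of the hydrogen member.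

The charges are IAO charges and the bond orders are of Wiberg's kind, in the IAO basis, at B3LYP-D3(BJ)/def2-SVP. The atom that carries the changed group is the place to begin at the transition state: the charge on C7 at the transition state of the hydrogen member, -0.04 e, is more negative than that at the transition state of the cyanomethyl member, 0.12 e. The forming bonds C7-C6 and S3-C1 and the other reacting atoms come next, and the two members are about the same in the mean share of their change in bond order that the two forming bonds have made, the charge on S3, the charge on C6, the charge on C1 and the synchronicity, all at the transition state. As to the position of the saddle point on the path, the transition state is early in both members. The step ends in the ring products, where the reaction energy in electronic energy between the separate, relaxed molecules of the two sides at ωB97M-V/def2-TZVP//B3LYP-D3(BJ)/def2-SVP in the gas phase for the cyanomethyl member, -57.4 kcal/mol, is lower than that for the hydrogen member, -51.0 kcal/mol. Where the energies are taken with the method of the geometries themselves, the barrier in electronic energy above the separated molecules at B3LYP-D3(BJ)/def2-SVP in the gas phase for the hydrogen member, 2.2 kcal/mol, is higher than that for the cyanomethyl member, -0.5 kcal/mol.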